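A: Start from the drawn reactant, `C[C@@H:2]([OH:8])[C@H:5](N)[CH:6]=O`. C2 bears a methyl group and the hydroxyl oxygen O8. Its neighbour C5 bears the amino group and the aldehyde carbon C6.

B: And the products?

A: An enamine, `C/C=C\N`, and formic acid, `O=CO`. With labels the step is `C[C@@H:2]([OH:8])[C@H:5](N)[CH:6]=O>>C/[CH:2]=[CH:5]\N.O=[CH:6][OH:8]`.

B: Then O8 has to change partners. Which bonds does that take?

A: C6-O8 forms. C5-C6 breaks, and C2-O8 breaks. C2-C5 rises to a double bond. The hydrogen on O8 stays on O8, and the aldehyde hydrogen stays on C6.

B: So the hydroxyl group moves from C2 to C6, and C6 leaves C5 with it. What do the reacting atoms look like at the saddle point?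

A: C2, C5, C6 and O8 form a ring of four atoms there.

B: Where do the geometries come from?

A: The saddle point and the minima on both sides of it were optimised at B3LYP-D3(BJ)/def2-SVP. The other levels are single points on those same structures.

B: Then my questions are these. How high is the barrier at the level of the geometries? What do the other levels make of it? And what does the dispersion term alone do to it?

A: The convention comes before any energy: barriers are counted from the minimum at the reactant end of the path; unless something else is named they are given in electronic energy, in the gas phase, at B3LYP-D3(BJ)/def2-SVP.

B: Fine. The barriers, one level after another.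

A: For this exchange of bonds, on the geometries optimised at B3LYP-D3(BJ)/def2-SVP, the saddle point's and those of the minima on both sides, the barrier in electronic energy above the minimum at the reactant end of the path in the gas phase comes to 57.8 kcal/mol at B3LYP-D3(BJ)/def2-SVP, 57.4 kcal/mol at B3LYP/def2-SVP, 62.3 kcal/mol at M06-2X/def2-TZVP and 60.1 kcal/mol at ωB97M-V/def2-TZVP.

B: And the reaction energies, in the same order?

A: The products' end of the path lies at a -4.9 kcal/mol reaction energy in electronic energy between the minima at the two ends of the path at B3LYP-D3(BJ)/def2-SVP in the gas phase. With the dispersion term left out the calculation has a -6.9 kcal/mol reaction energy in electronic energy between the minima at the two ends of the path at B3LYP/def2-SVP//B3LYP-D3(BJ)/def2-SVP in the gas phase. Next comes a -3.1 kcal/mol reaction energy in electronic energy between the minima at the two ends of the path at M06-2X/def2-TZVP//B3LYP-D3(BJ)/def2-SVP in the gas phase. The fourth value is a -3.0 kcal/mol reaction energy in electronic energy between the minima at the two ends of the path at ωB97M-V/def2-TZVP//B3LYP-D3(BJ)/def2-SVP in the gas phase.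

B: Now the shifts of the barrier against the geometries' own level. The dispersion term to begin with?

A: At B3LYP-D3(BJ)/def2-SVP, in electronic energy, the D3(BJ) dispersion term moves the barrier, counted from the minimum at the reactant end of the path, by 0.4 kcal/mol, which counts as about the same.

B: Then the two levels with the other basis set.

A: For one of them, in electronic energy in the gas phase, the change from B3LYP-D3(BJ)/def2-SVP to M06-2X/def2-TZVP//B3LYP-D3(BJ)/def2-SVP raises the barrier, counted from the minimum at the reactant end of the path, by 4.5 kcal/mol.

B: And for the other?

A: In electronic energy in the gas phase, the change from B3LYP-D3(BJ)/def2-SVP to ωB97M-V/def2-TZVP//B3LYP-D3(BJ)/def2-SVP raises the barrier, counted from the minimum at the reactant end of the path, by 2.3 kcal/mol.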